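What does a reader need before any number? Only the drawing. The forecaster thought at once of a heterolytic ring opening. The reactant `C[C:1]1(/C=N/N)[O:6][NH:3]1` holds a ring of three atoms, C1, N3 and O6, and C1 also bears a methyl group and a hydrazone chain. In the product `C/[C:1](=C\N=[NH2+])[NH:3][O-:6]` that ring is open: C1-O6 breaks, O6 stays on N3 with a formal negative charge, and the end of the former hydrazone chain carries the formal positive charge.

The forecaster reasoned that the lone pair of the terminal amino nitrogen would push electron density along the chain toward C1. It reasoned that the electron pair of the breaking bond could then leave onto O6. The forecaster argued that separated charges without any surrounding medium should cost energy before the conjugation pays it back. It thought that the opening of the small ring and the push from the hydrazone would keep this cost within bounds. The forecaster concluded that the saddle point should look like the open product, with the carbon-oxygen bond already long and the push through the chain largely developed.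

What has to be known first? How long the breaking bond is on each side of the climb. The optimised structures have C1-O6 at 1.41 Å at the reactant end of the path and then C1-O6 at 2.02 Å at the transition state. On this distance, the forecast of 2.05 Å for C1-O6 is 0.03 Å longer than the calculated value and counts as a hit. Is that stationary point a true saddle? Its vibrations include a single imaginary frequency of 670i cm-1, and the path has a single stage.

A length alone does not say how much bonding is left, and for that a convention is needed: the bond orders are of Wiberg's kind, in the IAO basis and the charges are IAO charges, at B3LYP-D3(BJ)/def2-SVP. The saddle point keeps a C1-O6 bond order of 0.35 at the transition state, beside a C1-N3 bond order of 1.25 and an N3-O6 bond order of 1.02. Where does the electron pair sit? The oxygen is found as O6 with a charge of -0.34 e at the reactant end of the path and as O6 with a charge of -0.54 e at the transition state. The carbon is found as C1 with a charge of 0.31 e at the reactant end of the path and as C1 with a charge of 0.29 e at the transition state. How much of the journey of the bond is done at the top? In the calculation, C1-O6 has covered 93% of the way to its product bond order. The blind forecast that the transition state would be late holds: the transition state is late.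

Only the energies remain, and they need their terms stated: what follows is electronic energy at M06-2X/def2-TZVP on geometries from B3LYP-D3(BJ)/def2-SVP in the gas phase wherever nothing else is named, with each barrier counted from the minimum at the reactant end of the path. Between the ends of the path the calculation finds a reaction energy of -7.4 kcal/mol in electronic energy between the minima at the two ends of the path at M06-2X/def2-TZVP//B3LYP-D3(BJ)/def2-SVP in the gas phase. How high is the climb, and how firmly does it stand when the method changes? Two other methods return a barrier in electronic energy above the minimum at the reactant end of the path at B3LYP-D3(BJ)/def2-SVP in the gas phase that comes to 33.6 kcal/mol and a barrier in electronic energy above the minimum at the reactant end of the path at ωB97M-V/def2-TZVP//B3LYP-D3(BJ)/def2-SVP in the gas phase that comes to 39.2 kcal/mol. The third method returns a barrier in electronic energy above the minimum at the reactant end of the path at M06-2X/def2-TZVP//B3LYP-D3(BJ)/def2-SVP in the gas phase that comes to 42.2 kcal/mol. For the height of the climb, the blind forecast of 30.0 kcal/mol for the barrier in electronic energy above the minimum at the reactant end of the path at M06-2X/def2-TZVP//B3LYP-D3(BJ)/def2-SVP in the gas phase lies 12.2 kcal/mol under the calculated value.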